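Look at what sits on the reacting atoms in `C/[CH:7]=[CH:3]/C.Fc1c(F)c(F)c([C:8](=[O:4])[O:2][OH:10])c(F)c1F>>C[C@@H:7]1[C@@H:3](C)[O:10]1.Fc1c(F)c(F)c([C:8]([OH:4])=[O:2])c(F)c1F`. C7 and C3 share a double bond, and each of them carries a methyl group. Now, what is O10 attached to? It holds H10 and is joined to O2. O2 sits on C8, and C8 holds O4 as its carbonyl oxygen. C8 also carries a benzene ring with five fluorine atoms. What has to change? Three bonds form: C7-O10, C3-O10 and H10-O4. Two break: O10-H10 and O10-O2. C7-C3 drops to a single bond, O2-C8 rises to a double bond, and C8-O4 drops to a single bond. The product on the right holds a three-membered ring.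

As drawn, from left to right, this step is an epoxidation of an alkene by a peracid (the Prilezhaev reaction).

How high is the barrier of this step? And when somebody asks, which of its numbers do you quote? Let us fix a convention. Unless something else is named, an energy here is an electronic energy at ωB97M-V/def2-TZVP on geometries from B3LYP-D3(BJ)/def2-SVP in the gas phase and a barrier is counted from the separated molecules. For this saddle point the calculation gives a barrier that comes to 17.0 kcal/mol in electronic energy above the separated molecules at ωB97M-V/def2-TZVP//B3LYP-D3(BJ)/def2-SVP in the gas phase.

Now walk through the kinds of energy, one at a time. What about the zero-point energy? The step has a barrier that comes to 17.0 kcal/mol in electronic energy with zero-point energy above the separated molecules at ωB97M-V/def2-TZVP//B3LYP-D3(BJ)/def2-SVP in the gas phase. And enthalpy? Here you find a barrier that comes to 17.0 kcal/mol in enthalpy above the separated molecules at ωB97M-V/def2-TZVP//B3LYP-D3(BJ)/def2-SVP in the gas phase.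

The free energy of activation is the difference in Gibbs free energy between the saddle point and the separated reactants, at a given temperature and standard state. For this step the calculation has a barrier that comes to 27.4 kcal/mol in free energy (harmonic, 1 atm) above the separated molecules at ωB97M-V/def2-TZVP//B3LYP-D3(BJ)/def2-SVP in the gas phase. The barrier, counted from the separated molecules, rises by 10.4 kcal/mol when free energy (harmonic, 1 atm) takes the place of electronic energy at B3LYP-D3(BJ)/def2-SVP in the gas phase. What of the low modes? You now read a barrier that comes to 29.1 kcal/mol in free energy (low modes after Grimme, 1 atm) above the separated molecules at ωB97M-V/def2-TZVP//B3LYP-D3(BJ)/def2-SVP in the gas phase. And the standard state? The harmonic treatment offers a barrier that comes to 25.5 kcal/mol in free energy (harmonic, 1 M) above the separated molecules at ωB97M-V/def2-TZVP//B3LYP-D3(BJ)/def2-SVP in the gas phase. The other treatment offers a barrier that comes to 27.2 kcal/mol in free energy (low modes after Grimme, 1 M) above the separated molecules at ωB97M-V/def2-TZVP//B3LYP-D3(BJ)/def2-SVP in the gas phase.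

Now keep the geometries and swap the level. What does each one give? With the saddle point and the minima on both sides kept as optimised at B3LYP-D3(BJ)/def2-SVP, the barrier in electronic energy above the separated molecules in the gas phase comes to 6.9 kcal/mol at B3LYP-D3(BJ)/def2-SVP, 9.4 kcal/mol at B3LYP/6-31G(d), 21.0 kcal/mol at M06-2X/def2-TZVP, 13.7 kcal/mol at ωB97X-D/6-311+G(d,p) and 17.0 kcal/mol at ωB97M-V/def2-TZVP. Take the geometry's own level as your reference. From B3LYP-D3(BJ)/def2-SVP to B3LYP/6-31G(d)//B3LYP-D3(BJ)/def2-SVP the barrier, counted from the separated molecules, rises by 2.5 kcal/mol; both barriers are in electronic energy in the gas phase. Next, from B3LYP-D3(BJ)/def2-SVP to ωB97X-D/6-311+G(d,p)//B3LYP-D3(BJ)/def2-SVP the barrier, counted from the separated molecules, rises by 6.8 kcal/mol; both barriers are in electronic energy in the gas phase. Finally, from B3LYP-D3(BJ)/def2-SVP to M06-2X/def2-TZVP//B3LYP-D3(BJ)/def2-SVP the barrier, counted from the separated molecules, rises by 14.1 kcal/mol; both barriers are in electronic energy in the gas phase.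

Where does the step lead? The path has a reaction energy that comes to -62.3 kcal/mol in electronic energy between the minima at the two ends of the path at B3LYP-D3(BJ)/def2-SVP in the gas phase. The step shows a reaction energy that comes to -61.5 kcal/mol in electronic energy between the minima at the two ends of the path at ωB97M-V/def2-TZVP//B3LYP-D3(BJ)/def2-SVP in the gas phase.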